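I begin with the groups on the reacting atoms. Here is the step as drawn: `c1ccc([C:2]#[N+:9][CH2-:1])cc1.Fc1cccc([C:3]#[CH:4])c1>>Fc1cccc([C:3]2=[CH:4][C:2](c3ccccc3)=[N:9][CH2:1]2)c1`. C2 carries a phenyl ring and is triple-bonded to N9. N9 is bonded to C1, a methylene end. C1 has the formal negative charge and N9 the formal positive charge. In the other molecule, C3 and C4 share a triple bond. C3 carries the fluorophenyl ring, and C4 carries one hydrogen atom. Two bonds must form: C2-C4 and C1-C3. The product holds a ring of five atoms.

As drawn, from left to right, this step is a 1,3-dipolar cycloaddition of a nitrile ylide to an alkyne.

Now I take the forecaster's reasoning, one point at a time. The forecaster judged the dipole to be very reactive. It reasoned that the alkyne was unactivated. The forecaster expected a real barrier even so. Bending the linear ylide and the linear alkyne should cost something. Lost conjugation between the ylide and its phenyl ring should bring a further penalty. The forecaster reasoned that the ylide would give up a charge-separated, high-energy state. Two new strong sigma bonds should replace one pi bond of the alkyne. The product should keep conjugation on both carbon sides of the ring. The forecaster expected a negative reaction energy from all this.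

I need a fixed convention before I commit to any height. The level is ωB97M-V/def2-TZVP//B3LYP-D3(BJ)/def2-SVP in the gas phase and the energies are given in electronic energy, unless something else is named; a barrier is counted from the separated molecules.

The calculation finds a 7.6 kcal/mol barrier in electronic energy above the separated molecules at ωB97M-V/def2-TZVP//B3LYP-D3(BJ)/def2-SVP in the gas phase. The blind forecast of 9.0 kcal/mol for the barrier in electronic energy above the separated molecules at ωB97M-V/def2-TZVP//B3LYP-D3(BJ)/def2-SVP in the gas phase came out 1.4 kcal/mol too high, which counts as a hit.

I move on to the next kind of energy. Here I write down an 8.0 kcal/mol barrier in electronic energy with zero-point energy above the separated molecules at ωB97M-V/def2-TZVP//B3LYP-D3(BJ)/def2-SVP in the gas phase.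

The enthalpy of activation is the difference in enthalpy between the saddle point and the starting molecules, with zero-point energy, thermal energy and the pressure-volume term included. For this step I note an 8.0 kcal/mol barrier in enthalpy above the separated molecules at ωB97M-V/def2-TZVP//B3LYP-D3(BJ)/def2-SVP in the gas phase.

I go one stop further. I write down a 19.5 kcal/mol barrier in free energy (harmonic, 1 atm) above the separated molecules at ωB97M-V/def2-TZVP//B3LYP-D3(BJ)/def2-SVP in the gas phase. On the geometry level, going from electronic energy to free energy (harmonic, 1 atm) at B3LYP-D3(BJ)/def2-SVP in the gas phase raises the barrier, counted from the separated molecules, by 11.9 kcal/mol.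

I turn to the treatment of the low modes. That treatment brings a 21.4 kcal/mol barrier in free energy (low modes after Grimme, 1 atm) above the separated molecules at ωB97M-V/def2-TZVP//B3LYP-D3(BJ)/def2-SVP in the gas phase.

The standard state remains. With harmonic modes I record a 17.6 kcal/mol barrier in free energy (harmonic, 1 M) above the separated molecules at ωB97M-V/def2-TZVP//B3LYP-D3(BJ)/def2-SVP in the gas phase. With the Grimme treatment I record a 19.5 kcal/mol barrier in free energy (low modes after Grimme, 1 M) above the separated molecules at ωB97M-V/def2-TZVP//B3LYP-D3(BJ)/def2-SVP in the gas phase.

Now I follow the step to where it leads. The step shows a -97.3 kcal/mol reaction energy in electronic energy between the separate, relaxed molecules of the two sides at ωB97M-V/def2-TZVP//B3LYP-D3(BJ)/def2-SVP in the gas phase. The blind forecast of -70.0 kcal/mol for the reaction energy in electronic energy between the separate, relaxed molecules of the two sides at ωB97M-V/def2-TZVP//B3LYP-D3(BJ)/def2-SVP in the gas phase came out 27.3 kcal/mol too high. The path shows a -93.4 kcal/mol reaction energy in electronic energy between the minima at the two ends of the path at ωB97M-V/def2-TZVP//B3LYP-D3(BJ)/def2-SVP in the gas phase. I also record a -89.8 kcal/mol reaction energy in electronic energy between the minima at the two ends of the path at B3LYP-D3(BJ)/def2-SVP in the gas phase.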